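`CC[CH:1]=[N+:5]=[N-:6].C[C:7]#[C:3]C`

When only the group on C1 changes, what else changes along with the barrier? To ask that at all, one has to know what stays fixed from member to member. Take one member as drawn: `CC[CH:1]=[N+:5]=[N-:6].C[C:7]#[C:3]C>>CC[C@H:1]1[N:5]=[N:6][C:3](C)=[C:7]1C`. The diazo compound `CC[CH:1]=[N+:5]=[N-:6]` meets the alkyne `C[C:7]#[C:3]C`, and two bonds form, C1-C7 and N6-C3. The reacting atoms C1, N5, N6, C3 and C7 make a ring of five atoms at the transition state, and this holds for all five members. C1-N5 drops to a single bond in the product. C7-C3 is drawn triple in the alkyne and double in the new ring.

What differs, then, and where does it sit? The alkyne is the same throughout, and the varied group stands directly on C1, the carbon that takes up the new bond to C7. The drawings sort the members by the atom attached to C1. In `CCC=[N+]=[N-]` and `CC=[N+]=[N-]`, the ethyl and methyl members, it is a saturated carbon. In `[N-]=[N+]=Cc1ccccc1`, the phenyl member, it is a ring carbon. In `COC(=O)C=[N+]=[N-]` and `CN(C)C(=O)C=[N+]=[N-]`, the methoxycarbonyl and dimethylcarbamoyl members, it is a carbonyl carbon, which carries a methoxy oxygen in the one and a dimethylamino nitrogen in the other.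

A drawing carries no energies, and that grouping is only a grouping until the barriers stand beside it. How high are they? The level is ωB97M-V/def2-TZVP//B3LYP-D3(BJ)/def2-SVP in the gas phase, the energies are given in electronic energy and a barrier is counted from the separated molecules, unless something else is named. Begin with one member from each of two groups: the barrier in electronic energy above the separated molecules at ωB97M-V/def2-TZVP//B3LYP-D3(BJ)/def2-SVP in the gas phase for the ethyl member, 17.9 kcal/mol, is lower than that for the methoxycarbonyl member, 22.0 kcal/mol. The methyl and phenyl members come next: the barrier in electronic energy above the separated molecules at ωB97M-V/def2-TZVP//B3LYP-D3(BJ)/def2-SVP in the gas phase for the methyl member, 18.1 kcal/mol, and that for the phenyl member, 19.1 kcal/mol, are about the same. That leaves one member: the highest barrier in electronic energy above the separated molecules at ωB97M-V/def2-TZVP//B3LYP-D3(BJ)/def2-SVP in the gas phase in the series is 23.1 kcal/mol, for the dimethylcarbamoyl member. Across all five, the calculation finds a range of 5.2 kcal/mol between the lowest and the highest value of the barrier in electronic energy above the separated molecules at ωB97M-V/def2-TZVP//B3LYP-D3(BJ)/def2-SVP in the gas phase in the series.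

A careful reader now wants a second quantity, and wants each candidate looked at by itself. The plainest candidate is the energy of the whole reaction. In rising order of the reaction energy in electronic energy between the separate, relaxed molecules of the two sides at ωB97M-V/def2-TZVP//B3LYP-D3(BJ)/def2-SVP in the gas phase: the ethyl member, -58.4 kcal/mol, and the methyl member, -57.9 kcal/mol, about the same; the phenyl member, -52.7 kcal/mol; the dimethylcarbamoyl member, -50.4 kcal/mol; the methoxycarbonyl member, -47.9 kcal/mol. Does the reaction energy go along with the barrier here?

Among the five members, in seven of the eight pairs that differ in both, the lower barrier in electronic energy above the separated molecules at ωB97M-V/def2-TZVP//B3LYP-D3(BJ)/def2-SVP in the gas phase goes with the lower reaction energy between the separate, relaxed molecules of the two sides, in the other one with the higher.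

Next comes the transition state itself. How far have the forming bonds come there, and what does such a figure count? Bond orders are Wiberg bond orders in the IAO basis, at B3LYP-D3(BJ)/def2-SVP. The transition state is early in all five members. On average the two forming bonds stand at 26% of their change in bond order at the transition state of the ethyl member; on average the two forming bonds stand at 28% of their change in bond order at the transition state of the methoxycarbonyl member. How evenly do the two forming bonds change in these two members and in the dimethylcarbamoyl member? The calculation reports a synchronicity of 0.87 at the transition state of the ethyl member, a synchronicity of 0.89 at the transition state of the dimethylcarbamoyl member and a synchronicity of 0.97 at the transition state of the methoxycarbonyl member.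

That leaves the plain distances, one forming bond at a time. What does C1-C7 measure? In rising order of the length of C1-C7 at the transition state: the dimethylcarbamoyl member, 2.23 Å; the ethyl member, 2.27 Å, and the methoxycarbonyl member, 2.27 Å, and the phenyl member, 2.27 Å, and the methyl member, 2.28 Å, about the same. And what does N6-C3 measure? In rising order of the length of N6-C3 at the transition state: the methoxycarbonyl member, 2.21 Å; the phenyl member, 2.25 Å; the dimethylcarbamoyl member, 2.29 Å; the ethyl member, 2.33 Å, and the methyl member, 2.33 Å, about the same. Does the N6-C3 distance at the transition state go along with the barrier here?

Among the five members, in six of the eight pairs that differ in both, the lower barrier in electronic energy above the separated molecules at ωB97M-V/def2-TZVP//B3LYP-D3(BJ)/def2-SVP in the gas phase goes with the longer N6-C3 distance at the transition state, in the other two with the shorter.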